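Question: for the cycloaddition `F/[CH:1]=[CH:2]/[CH:3]=[CH2:7].COC(=O)[C:6](Br)=[CH2:8]>>COC(=O)[C@@:6]1(Br)[C@@H:1](F)[CH:2]=[CH:3][CH2:7][CH2:8]1`, how high is the barrier, how long are the two forming bonds at the transition state, and where along the way does that transition state lie?

On seeing the structures, the forecaster thought of the ester group as polarising the two-carbon component, so that the bare methylene end C8 would be its more electrophilic carbon. It reasoned that C6 would be shielded by its bromine and its ester group. On the four-carbon component, the forecaster judged the methylene terminus C7 to be the more accessible and more nucleophilic end, and it thought that the fluorine would hamper the approach to C1. From this one would expect the contact between the two methylene ends to stand at an ordinary distance for a forming carbon-carbon bond. The other contact was expected to trail, stretched by the meeting of fluorine with bromine and the ester group. For the barrier, the forecaster reasoned that the lost translational and rotational freedom and the difficulty between the two substituted carbons should set it somewhat above the simplest case of a diene with an acrylate, and it thought that the ester group would give part of this back. The forecaster argued that the transition state should come early, since it expected a strongly exergonic reaction with forming bonds still long.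

Now the answer from the calculation. As drawn, two bonds form, C7-C8 and C1-C6, and the product holds a six-membered ring. To fix the names, partner A is `[CH2:7]=[CH:3]/[CH:2]=[CH:1]/F`, which bears C1, C2, C3 and C7, and partner B is `[CH2:8]=[C:6](Br)C(=O)OC`, which bears C6 and C8. The reacting atoms form a ring of six atoms at the saddle point, in an endo shape, and the path has a single stage. The optimised saddle point has C7-C8 at 2.00 Å at the transition state. On this distance, the forecast of 2.14 Å for C7-C8 is 0.14 Å longer than the calculated value and counts as a hit. The second contact appears as C1-C6 at 2.64 Å. The forecast of 2.48 Å for C1-C6 is 0.16 Å shorter than the calculated value.

How far have the bonds come? A definition is needed here: by bond order is meant the Wiberg bond order in the IAO basis, by charge the IAO charge, at B3LYP-D3(BJ)/def2-SVP. By that count, C7-C8 has made 49% of its change in bond order at the transition state, while C1-C6 has made 19% of its change in bond order. Over both, the two forming bonds have made 34% of their change in bond order on average. As to the position along the way, the blind forecast that the transition state would be early holds: this is an early transition state.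

The energies remain, and their convention is this: unless something else is named, an energy here is a free energy (low modes after Grimme, 1 M) at ωB97M-V/def2-TZVP on geometries from B3LYP-D3(BJ)/def2-SVP in the gas phase, and a barrier is counted from the separated molecules. In the electronic energy, the 16.4 kcal/mol of electronic energy to distort partner A, the 10.3 kcal/mol of electronic energy to distort partner B and the electronic interaction energy of -18.8 kcal/mol between them add up to the barrier of 7.9 kcal/mol in electronic energy above the separated molecules at B3LYP-D3(BJ)/def2-SVP in the gas phase. The product side lies at a -32.7 kcal/mol reaction energy in free energy (low modes after Grimme, 1 M) between the separate, relaxed molecules of the two sides at ωB97M-V/def2-TZVP//B3LYP-D3(BJ)/def2-SVP in the gas phase. The climb to the saddle point comes out as a barrier in free energy (low modes after Grimme, 1 M) above the separated molecules at ωB97M-V/def2-TZVP//B3LYP-D3(BJ)/def2-SVP in the gas phase that comes to 29.7 kcal/mol. For this height, the blind forecast of 26.5 kcal/mol for the barrier in free energy (low modes after Grimme, 1 M) above the separated molecules at ωB97M-V/def2-TZVP//B3LYP-D3(BJ)/def2-SVP in the gas phase lies 3.2 kcal/mol under the calculated value.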